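`C/[C:4](C1OCCO1)=[S+:7]\[O-:6].FC(F)(F)[C:8]#[CH:3]>>C[C@@:4]1(C2OCCO2)[S:7][O:6][C:8](C(F)(F)F)=[CH:3]1`

`CC(C)/[C:4](C)=[S+:7]/[O-:6].FC(F)(F)[C:8]#[CH:3]>>CC(C)[C@@:4]1(C)[S:7][O:6][C:8](C(F)(F)F)=[CH:3]1`

Read from left to right, both reactions drawn here are of one class: each is a 1,3-dipolar cycloaddition of a sulfine (a thiocarbonyl oxide) to an alkyne.

Same in the 1,3-dioxolan-2-yl member and the isopropyl member: the alkyne, the sulfine unit and the set of bonds that change. The alkyne is terminal: C3 carries the hydrogen and C8 carries the trifluoromethyl group. In the sulfine, C4 is doubly bonded to S7 and S7 is singly bonded to O6, with a formal plus charge on S7 and a formal minus charge on O6. C4 also carries a methyl group in both members.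

Two bonds form: C4-C3 and O6-C8. The carbon end of the sulfine thus joins the hydrogen-bearing alkyne carbon, and the oxygen end joins the carbon bearing the trifluoromethyl group. C4-S7 drops to a single bond, and C3-C8 is drawn as a triple bond on the left and a double bond on the right.

The changed group is the second substituent on C4, so it sits directly on an atom that gains a bond. In the 1,3-dioxolan-2-yl member it is a saturated five-membered ring with two oxygens, attached through the carbon between them. In the isopropyl member it is a branched three-carbon group, attached through its central carbon.

Each product is a ring of five atoms, running C4, S7, O6, C8, C3 and back to C4. There, C4 is a saturated carbon, drawn with one configuration, holding the methyl group and the changed group.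

The kind of energy and the level stay the same throughout: electronic energy, at B3LYP-D3(BJ)/def2-SVP; no lower barrier is named where the two lie within 1.0 kcal/mol; the geometries come from the gas phase for both media; the two barriers have the same kind of zero: the separated molecules.

In the gas phase one finds a barrier of 10.7 kcal/mol for the 1,3-dioxolan-2-yl member and of 12.6 kcal/mol for the isopropyl member: the 1,3-dioxolan-2-yl member has the lower barrier, by 1.9 kcal/mol.

The 1,3-dioxolan-2-yl member comes to a barrier of 11.8 kcal/mol in a conductor-like polarizable continuum model of toluene, the isopropyl member to one of 13.5 kcal/mol; the 1,3-dioxolan-2-yl member's is the lower by 1.7 kcal/mol.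

Going from the gas phase to the conductor-like model of toluene, the barrier of the 1,3-dioxolan-2-yl member moves by +1.1 kcal/mol, that of the isopropyl member by +0.9 kcal/mol: the gap (the isopropyl member's barrier less the 1,3-dioxolan-2-yl member's) goes from +1.9 kcal/mol to +1.7 kcal/mol and so moves by 0.2 kcal/mol.

Across 613 counted pairs of 496 reactions in this class, by size, the median move is 1.7 kcal/mol for a barrier and 0.2 kcal/mol for a gap, and eight gaps of ten move by 0.5 kcal/mol or less; taken over the 310 pairs whose gap is called in the gas phase: the same order in the conductor-like model of toluene in 271, the other order in none, too close to call in 39; the class's count takes in this pair too.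

Where a further pair of the class comes in, the gap in the gas phase stands for the gap in the conductor-like model of toluene, give or take 0.5 kcal/mol in eight cases of ten; a single barrier is another matter: its median move, 1.7 kcal/mol, is at least twice the gap's, 0.2 kcal/mol; the 0.5 kcal/mol comes from the spread of the gaps' moves and says nothing of the error of the continuum model.

The gap of this pair moves by 0.2 kcal/mol, which lies within the 0.5 kcal/mol that covers eight cases of ten; the 1,3-dioxolan-2-yl member has the lower barrier in the gas phase and in the conductor-like model of toluene alike: the order holds.

How often such an estimate holds was counted on some computed cases of the class; for further cases it may hold less often.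

A basis as small as def2-SVP describes oxidised sulfur poorly. Outside that comparison, on the same geometries, the more reliable ωB97M-V/def2-TZVP gives gas-phase barriers of 20.6 kcal/mol for the 1,3-dioxolan-2-yl member and 22.2 kcal/mol for the isopropyl member.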